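`[H]/N=[C:5]1\O[C:6]1(C)/[C:3](C)=[N:4]/N`

Look at the ring of atoms in which the bonds change: at the saddle point the reacting atoms N4, C5, C6 and C3 close a ring of four atoms. Keep those four labels in your head while we go through the step.

You start from `[H]/N=[C:5]1\O[C:6]1(C)/[C:3](C)=[N:4]/N`. What is bonded to what? C5 and C6 share a ring of three atoms with an oxygen. C5 carries the imine nitrogen outside that ring. C6 carries a methyl group and C3, and C3 is doubly bonded to N4, which bears an amino group. Now read the product, `[H]/N=[c:5]1\o[c:6](C)[c:3](C)[n:4]1N`. Here N4 is attached to C5, and C5 is no longer attached to C6. So N4-C5 forms and C5-C6 breaks, and the oxygen, which keeps both of its neighbours, ends up in a ring of five atoms. Write it as one line and you have `[H]/N=[C:5]1\O[C:6]1(C)/[C:3](C)=[N:4]/N>>[H]/N=[c:5]1\o[c:6](C)[c:3](C)[n:4]1N`.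

Where do the structures come from? The saddle point and the minima on either side of it were optimised at B3LYP-D3(BJ)/def2-SVP in the gas phase; each other level is a single point on those structures.

Two things are open. How high is the barrier at each of these levels? And by how much does each of the other two levels differ from the level of the geometries? You need a convention before any energy: unless something else is named, an energy here is an electronic energy at B3LYP-D3(BJ)/def2-SVP in the gas phase, and a barrier is counted from the minimum at the reactant end of the path.

Take the barriers as a group. Keeping the structures of the saddle point and of the minima on both sides as B3LYP-D3(BJ)/def2-SVP gave them, the barrier in electronic energy above the minimum at the reactant end of the path in the gas phase is 48.8 kcal/mol at B3LYP-D3(BJ)/def2-SVP, 48.5 kcal/mol at B3LYP/def2-SVP and 51.3 kcal/mol at M06-2X/def2-TZVP.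

Next come the reaction energies, in the same order of levels. At the level of the geometries you find a reaction energy in electronic energy between the minima at the two ends of the path at B3LYP-D3(BJ)/def2-SVP in the gas phase that comes to -30.8 kcal/mol. The single points then give a reaction energy in electronic energy between the minima at the two ends of the path at B3LYP/def2-SVP//B3LYP-D3(BJ)/def2-SVP in the gas phase that comes to -30.5 kcal/mol. The remaining level yields a reaction energy in electronic energy between the minima at the two ends of the path at M06-2X/def2-TZVP//B3LYP-D3(BJ)/def2-SVP in the gas phase that comes to -29.7 kcal/mol.

Now to the shifts in the barrier. What does the single point with the same basis set do? Set against B3LYP-D3(BJ)/def2-SVP, B3LYP/def2-SVP//B3LYP-D3(BJ)/def2-SVP moves the barrier, counted from the minimum at the reactant end of the path, by 0.3 kcal/mol, which counts as about the same, both in electronic energy in the gas phase. And the remaining level? Set against B3LYP-D3(BJ)/def2-SVP, M06-2X/def2-TZVP//B3LYP-D3(BJ)/def2-SVP raises the barrier, counted from the minimum at the reactant end of the path, by 2.5 kcal/mol, both in electronic energy in the gas phase.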